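What sits at the reacting atoms of `C=CC[N+:3](=[CH2:6])[O-:5].C1CC1[C:9]#[CH:4]>>C=CC[N:3]1[CH2:6][CH:4]=[C:9](C2CC2)[O:5]1`? On the left, N3 of `C=CC[N+:3](=[CH2:6])[O-:5]` carries an allyl group and a double bond to C6, a methylene end with two hydrogens. N3 bears a formal positive charge, and O5, singly bonded to it, bears a formal negative charge. In `[CH:4]#[C:9]C1CC1`, a triple bond joins C4 and C9: C9 carries a cyclopropyl ring, and C4, the terminal carbon, carries one hydrogen.

As drawn, from left to right, this step is a 1,3-dipolar cycloaddition of a nitrone to an alkyne.

What stands on the right? `C=CC[N:3]1[CH2:6][CH:4]=[C:9](C2CC2)[O:5]1` is one molecule with a ring of five atoms, joined in the order N3, C6, C4, C9, O5, and the allyl group stands on its nitrogen. N3 and O5 carry no formal charge there.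

Which bonds are new? Two bonds form: C6-C4 joins the methylene end to the terminal alkyne carbon, and O5-C9 joins the oxygen to the carbon that bears the cyclopropyl ring.

Which bonds are gone? As drawn, no bond vanishes outright. C6-N3 drops to a single bond, and C4-C9, triple on the left, is double on the right.

Only the level of the energy changes: the geometries are those of B3LYP-D3(BJ)/def2-SVP; each reaction energy is taken between the separate, relaxed molecules of the two sides; all energies are electronic energies in the gas phase.

The reaction energy of this step is -51.4 kcal/mol at B3LYP-D3(BJ)/def2-SVP, -44.2 kcal/mol at B3LYP-D3(BJ)/def2-TZVP, a shift of +7.2 kcal/mol.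

Within the class, over 416 counted steps, the median shift is +7.6 kcal/mol, with eight of ten between +6.4 kcal/mol and +8.9 kcal/mol; this step, one of those counted, lies inside that span.

Given a further step of the class, add 7.6 kcal/mol to the value at B3LYP-D3(BJ)/def2-SVP, and the result estimates its reaction energy at B3LYP-D3(BJ)/def2-TZVP, with a margin of 1.3 kcal/mol (how far the span above reaches from its median); what the margin covers is the shift's spread among the counted steps, not the error of either level.

On this step: -51.4 kcal/mol plus 7.6 kcal/mol gives -43.8 kcal/mol; at B3LYP-D3(BJ)/def2-TZVP the calculation gives -44.2 kcal/mol, 0.4 kcal/mol away, inside the margin.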